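Before any energy, I look at what hangs on the ring in the step as drawn: `C[C:1]1=[CH:11][CH2:8][CH:9]=[C:4](c2ccc([N+](=O)[O-])cc2)[CH2:3]1>>C[c:1]1[cH:11][cH:8][cH:9][c:4](-c2ccc([N+](=O)[O-])cc2)[cH:3]1.[H][H]`. The starting material is a six-membered ring with two groups on it. A methyl group stands on C1, and a para-nitrophenyl group stands on C4. C3 is a ring methylene bonded to both of those substituted carbons. C8 is the other ring methylene, and its neighbours C11 and C9 each carry one hydrogen and no group. Count round the ring either way and C3 and C8 are three bonds apart.

The step drawn here, read from left to right, is a loss of dihydrogen from a cyclohexa-1,4-diene to an arene.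

The drawing says which bonds are involved: C8-H8 breaks, C3-H3 breaks, and the new bond H8-H3 forms. The product ring is a benzene ring, with C8-C11 and C1-C3 gaining double-bond character. Two things interest me as someone who reads these numbers from the outside. How high is the barrier for pulling those two hydrogens off as one molecule? And how much does the figure depend on the level of theory chosen, for the barrier and for the balance between the two sides?

The saddle point and the minima on both sides were optimised at B3LYP-D3(BJ)/def2-SVP, and every other level here is a single point on those geometries. Energies are given in electronic energy at B3LYP-D3(BJ)/def2-SVP in the gas phase, unless something else is named, and a barrier is counted from the reactant at its lowest located minimum. The reference figure for the step is a barrier of 46.4 kcal/mol in electronic energy above the reactant at its lowest located minimum at B3LYP-D3(BJ)/def2-SVP in the gas phase. For the two sides of the equation, the calculation has a reaction energy of -0.1 kcal/mol in electronic energy between the separate, relaxed molecules of the two sides at B3LYP-D3(BJ)/def2-SVP in the gas phase.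

Now the same structures at the other levels, beginning with the two that share a basis set. What does the first of them say? It has a barrier of 51.0 kcal/mol in electronic energy above the reactant at its lowest located minimum at M06-2X/def2-TZVP//B3LYP-D3(BJ)/def2-SVP in the gas phase. The balance of the two sides there is a reaction energy of 0.9 kcal/mol in electronic energy between the separate, relaxed molecules of the two sides at M06-2X/def2-TZVP//B3LYP-D3(BJ)/def2-SVP in the gas phase. Going from B3LYP-D3(BJ)/def2-SVP to M06-2X/def2-TZVP//B3LYP-D3(BJ)/def2-SVP, in electronic energy in the gas phase, raises the barrier, counted from the reactant at its lowest located minimum, by 4.6 kcal/mol.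

The second level of that pair comes next, with a barrier of 46.3 kcal/mol in electronic energy above the reactant at its lowest located minimum at PBE0-D3(BJ)/def2-TZVP//B3LYP-D3(BJ)/def2-SVP in the gas phase. Its figure for the two sides is a reaction energy of 2.8 kcal/mol in electronic energy between the separate, relaxed molecules of the two sides at PBE0-D3(BJ)/def2-TZVP//B3LYP-D3(BJ)/def2-SVP in the gas phase. Going from B3LYP-D3(BJ)/def2-SVP to PBE0-D3(BJ)/def2-TZVP//B3LYP-D3(BJ)/def2-SVP, in electronic energy in the gas phase, moves the barrier, counted from the reactant at its lowest located minimum, by 0.1 kcal/mol, which counts as about the same.

The last level brings a basis set of its own. Here the saddle point stands at a barrier of 51.6 kcal/mol in electronic energy above the reactant at its lowest located minimum at ωB97X-D/6-311+G(d,p)//B3LYP-D3(BJ)/def2-SVP in the gas phase. The two sides come out with a reaction energy of 3.1 kcal/mol in electronic energy between the separate, relaxed molecules of the two sides at ωB97X-D/6-311+G(d,p)//B3LYP-D3(BJ)/def2-SVP in the gas phase. Going from B3LYP-D3(BJ)/def2-SVP to ωB97X-D/6-311+G(d,p)//B3LYP-D3(BJ)/def2-SVP, in electronic energy in the gas phase, raises the barrier, counted from the reactant at its lowest located minimum, by 5.2 kcal/mol.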